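`c1ccc([CH:7]=[N+:4]=[N-:9])cc1.FC(F)(F)[C:2]#[CH:8]>>FC(F)(F)[C:2]1=[CH:8][C@@H:7](c2ccccc2)[N:4]=[N:9]1`

`COC(=O)[CH:7]=[N+:4]=[N-:9].FC(F)(F)[C:2]#[CH:8]>>COC(=O)[C@H:7]1[N:4]=[N:9][C:2](C(F)(F)F)=[CH:8]1`

One class holds both reactions shown: taken from left to right as drawn, either one is a 1,3-dipolar cycloaddition of a diazo compound to an alkyne.

The one thing that differs between these two drawings is the group on C7: a phenyl ring in the phenyl member, a methoxycarbonyl group in the methoxycarbonyl member. On the left-hand side of each reaction stand two molecules. One is the diazo compound, a chain of C7, N4 and N9 with a positive charge drawn on N4 and a negative charge on N9. The other is the alkyne, with its triple bond between C2 and C8, a trifluoromethyl group on C2 and a hydrogen on C8. On the right-hand side stands one molecule, a five-membered ring of C7, N4, N9, C2 and C8, and the drawn charges are gone. The right-hand side has two new bonds, the same pair in both members: C7-C8 forms and N9-C2 forms. C7-N4 drops to a single bond. C8-C2, a triple bond on the left-hand side, is a double bond in the ring. No pair of bonded atoms comes apart. The changed group sits directly on C7, one of the atoms whose bonds change. In the phenyl member a ring carbon of the phenyl group is bonded to C7, in the methoxycarbonyl member the carbonyl carbon. On the left-hand side C7 is the carbon end of the diazo chain; on the right-hand side it is the ring carbon between N4 and C8.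

The same structures, those optimised at B3LYP-D3(BJ)/def2-SVP, are used at both levels; either member's reaction energy is a difference between the separate, relaxed molecules of the two sides: right-hand side less left-hand side; what is compared throughout is the electronic reaction energy in the gas phase; lower means more negative or less positive, and a lower member is named only where the two differ by more than 1.0 kcal/mol. The phenyl member's reaction energy at B3LYP-D3(BJ)/def2-SVP amounts to -53.0 kcal/mol, the methoxycarbonyl member's to -49.0 kcal/mol; the difference comes to 4.0 kcal/mol, and the lower value belongs to the phenyl member. The phenyl member has a reaction energy of -48.3 kcal/mol at B3LYP-D3(BJ)/def2-TZVP, the methoxycarbonyl member one of -43.2 kcal/mol, so that the phenyl member lies 5.1 kcal/mol lower. Subtracting the phenyl member's reaction energy from the methoxycarbonyl member's gives the energy of a formal exchange: the methoxycarbonyl member's reaction forwards, the phenyl member's backwards. Between B3LYP-D3(BJ)/def2-SVP and B3LYP-D3(BJ)/def2-TZVP the shifts in reaction energy are +4.7 kcal/mol for the phenyl member, +5.8 kcal/mol for the methoxycarbonyl member; the difference was +4.0 kcal/mol and becomes +5.1 kcal/mol: a change of 1.1 kcal/mol. From 315 reactions of this class 329 pairs were formed and counted: a reaction energy shifts by 5.2 kcal/mol in the median, a difference by 0.6 kcal/mol (sizes only); eight in ten differences change by 1.2 kcal/mol at most; a lower member is named at B3LYP-D3(BJ)/def2-SVP in 261 pairs; at B3LYP-D3(BJ)/def2-TZVP that member stays lower in 228, gives way in 3, and the call is too close in 30; this pair was itself counted. Looking ahead to the next pair of this class, take the difference at B3LYP-D3(BJ)/def2-TZVP to be its value at B3LYP-D3(BJ)/def2-SVP: within 1.2 kcal/mol of that value eight times out of ten; the lower member stays the lower in 228 of 261 pairs that can be ranked; one reaction energy alone shifts by 5.2 kcal/mol in the median, at least double the 0.6 kcal/mol of a difference; whether either level is right in itself, these counts do not say. Carried over unchanged, this pair's difference would be off by 1.1 kcal/mol, within the 1.2 kcal/mol allowed; at B3LYP-D3(BJ)/def2-SVP as at B3LYP-D3(BJ)/def2-TZVP, the lower reaction energy belongs to the phenyl member.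

How often such an estimate holds was counted on some computed cases of the class; for further cases it may hold less often.

B3LYP-D3(BJ)/def2-TZVP puts the reaction energies too high: on the same geometries ωB97M-V/def2-TZVP gives -57.3 kcal/mol for the phenyl member and -51.5 kcal/mol for the methoxycarbonyl member.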